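Take the step as drawn: `CCCN(CCC)[C@@H]1CCn2c(ccc2[C:4](C(F)(F)F)=[O:5])C1.[IrH+:3]<-1<-2<-3<-4<-5(<-[cH]6[cH-]1[cH]4[cH]3[cH]26)[O:1]CC[NH:7]5C>>CCCN(CCC)[C@@H]1CCn2c(ccc2[C@@H:4](C(F)(F)F)[OH:5])C1.[Ir+:3]1<-2<-3<-4<-5(<-[cH]6[cH]5[cH-]4[cH]3[cH]62)[N:7](CC[O:1]1)C`. Begin at the dipropylamino group and walk towards the metal. Its nitrogen is bonded to a saturated ring, and that ring is fused to a pyrrole through the pyrrole nitrogen. The ring carbon holding the amino group is a stereocentre. From the pyrrole you reach C4, which holds a trifluoromethyl group and is doubly bonded to O5. Now step over to the other molecule. There, O1 is bonded to Ir3, a chain of methylene groups runs from O1 to N7, and N7 holds a methyl group and H7. H3 sits on Ir3 itself. A neural network potential named OrbMol v2 produced both geometries and energies. Now look at the metal again. At the start Ir3 holds cyclopentadienyl and an amino alkoxide. An arrow shows a ligand atom that lends electrons to the metal, and arrows from neighbouring carbons stand for one side-on hold. The charges drawn on the metal and on its ring cancel, and the complex is neutral. Which atoms travel? As the drawing has it, C4-H3 and O5-H7 form, and Ir3-H3 and N7-H7 break. The step is the reduction of a carbonyl group by an iridium hydride and the amine bound beside it. In the end structure, C4 holds the pyrrole, the trifluoromethyl group, O5 and the former H3, and it has become a stereocentre. Your drawing still leaves questions open. Do the partners drift apart? At the start and at the end the two drawn molecules form a single complex. How do they lie against each other? In the arrangement computed, the aromatic ring on C4 points away from the ring ligand of Ir3. How far has the transfer gone at the transition state? At the saddle point the hydride lies nearer to carbon than to the metal but still bridges both, and the proton is on the move. Now follow the atoms, starting with the hydride. At the outset Ir3-H3 is 1.58 Å, at the top 2.01 Å. C4-H3 is 1.20 Å at the top and 1.10 Å at the finish. The angle Ir3-H3-C4 measures 149° at the top. What about the proton? N7-H7 runs from 1.02 Å at the outset to 1.11 Å at the top. The saddle-point length of O5-H7 is left out, as the method fixes it less well. At the finish O5-H7 is 0.97 Å. What happens to the carbonyl bond? O5-C4 goes from 1.21 Å at the outset to 1.32 Å at the top and to 1.41 Å at the finish. And the metal's bonds to its chelate? At the top Ir3-N7 comes to 2.09 Å; it is 2.14 Å at the outset and 1.91 Å at the finish. At the top Ir3-O1 stands at 1.98 Å; it is 2.07 Å at the outset and 1.99 Å at the finish. What does the step cost? OrbMol v2 was fitted to ωB97M-V/def2-TZVPD, and a small network taught at this level on similar steps corrected the electronic energies. Electronic energies contain no zero-point energy, while a hydrogen moves in this step. Gas-phase electronic energy is meant, measured from the starting form. The step climbs over a barrier that comes to 18.2 kcal/mol. The start is one located arrangement of the partners, in one conformer, which need not be the lowest. And where does it end? The second minimum sits 2.8 kcal/mol below the first. From there the complex faces an activation barrier of 21.0 kcal/mol for the way back.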